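`CCC/[C:1](=[N:8]\C)[O:2][c:4]1ccccc1>>CCC[C:1]([N:8](C)[c:4]1ccccc1)=[O:2]`

`C/[N:8]=[C:1](\C(F)(F)F)[O:2][c:4]1ccccc1>>C[N:8]([C:1](C(F)(F)F)=[O:2])[c:4]1ccccc1`

Each of the two reactions drawn here, read from left to right, is a Chapman rearrangement.

The single change between the two structures is the group on C1: a propyl group in the propyl member, a trifluoromethyl group in the trifluoromethyl member. Each reactant is an imidate, in which C1 carries a double bond to N8 and a single bond to O2. N8 bears a methyl group, and O2 bears a phenyl ring, attached through its ring carbon C4. In both members, C4-N8 forms and C4-O2 breaks, so the phenyl ring passes from oxygen to nitrogen. C1-N8 drops to a single bond, and O2-C1 rises to a double bond. The varied group is attached directly to C1, which keeps its three neighbours throughout the drawing and neither gains nor loses a neighbour. The group therefore sits next to the reacting atoms, with C1 between it and both O2 and N8. Each product is a tertiary amide with methyl and phenyl groups on N8: the propyl member gives a butanamide, and the trifluoromethyl member gives a trifluoroacetamide.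

One set of geometries, from the gas phase, serves both media; at 1.0 kcal/mol or less a gap counts as too close to call; the numbers compared are electronic energies at B3LYP-D3(BJ)/def2-SVP; the zero of both barriers is the reactant at its lowest located minimum. The propyl member comes to a barrier of 40.9 kcal/mol in the gas phase, the trifluoromethyl member to one of 43.7 kcal/mol; the propyl member's is the lower by 2.8 kcal/mol. In a conductor-like polarizable continuum model of toluene the calculation gives 39.8 kcal/mol for the propyl member and 42.7 kcal/mol for the trifluoromethyl member; between the two lies a gap of 2.9 kcal/mol, the propyl member being the lower. Between the gas phase and the conductor-like model of toluene the two barriers move by -1.1 kcal/mol (the propyl member) and -1.0 kcal/mol (the trifluoromethyl member); with its sign, as the trifluoromethyl member's barrier less the propyl member's, the gap reads +2.8 kcal/mol and then +2.9 kcal/mol: a move of 0.1 kcal/mol. Taking the counted pairs of the class together, 178 pairs of 132 reactions, by size, the median move is 1.1 kcal/mol for a barrier and 0.4 kcal/mol for a gap, and eight gaps of ten move by 0.8 kcal/mol or less; where the gap is called in the gas phase, in 99 pairs, the order holds in the conductor-like model of toluene in 85, turns in none and is too close to call in 14; this pair is one of those counted. Where a further pair of the class comes in, what the gap is in the gas phase serves as the estimate in the conductor-like model of toluene, and eight of ten stay within 0.8 kcal/mol of that; a barrier by itself moves by 1.1 kcal/mol in the median, at least twice as far as a gap (0.4 kcal/mol); these numbers leave aside how near the continuum model comes to the truth. Worked on this pair: a move of 0.1 kcal/mol, within the allowance of 0.8 kcal/mol; the propyl member has the lower barrier in the gas phase and in the conductor-like model of toluene alike: the order holds.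

How often such an estimate holds was counted on some computed cases of the class; for further cases it may hold less often.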